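`CO[B:7](OC)[CH2:2][C:3]#[CH:6].CCC[CH:4]=[O:9]`

Start with what you can read off the drawing. Boron B7 carries two methoxy groups and the methylene carbon C2. C2 is joined to C3, and C3 is triple-bonded to the terminal carbon C6, which bears one hydrogen. In the partner, the carbonyl carbon C4 bears a propyl chain and a hydrogen, and O9 is its double-bonded oxygen. Here is the step as drawn: `CO[B:7](OC)[CH2:2][C:3]#[CH:6].CCC[CH:4]=[O:9]>>CCC[C@H:4]([CH:6]=[C:3]=[CH2:2])[O:9][B:7](OC)OC`. As drawn, from left to right, this step is a propargylboration of an aldehyde, in which the far end of the triple bond takes the carbonyl carbon over a ring of six.

What must change? Two bonds form, C6-C4 and B7-O9, and one breaks, C2-B7. C3-C2 rises to a double bond, C3-C6 drops from a triple to a double bond, and O9-C4 drops to a single bond.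

Now put yourself in the place of a forecaster who has these structures and no numbers. The forecaster reasoned that the electrons would run around the ring in one connected flow. One cyclic flow should give one stage with no intermediate. The forecaster argued that B7-O9 would be the easiest event, since it would need only a lone pair donated into an empty orbital. That bond should change before C6-C4. The forecaster judged that the new carbon-carbon bond and the loss of the carbon-boron bond would stay roughly in balance, so the transition state should sit near the middle of the path. The forecaster reasoned that the two methoxy groups would temper the Lewis acidity of boron, which would weaken the oxygen-boron contact and raise the barrier.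

Now to the path itself: the level is B3LYP-D3(BJ)/def2-SVP in the gas phase and the energies are given in electronic energy, unless something else is named; a barrier is counted from the complex of the two partners. Bond orders are Wiberg bond orders in the IAO basis and charges are IAO charges.

Where does the transition state lie? The transition state lies at 60% of the stretch of the path in which the bonds change. Watch C6-C4, B7-O9 and C2-B7 at that point: 60% into the stretch of the path in which the bonds change, the electronic energy at B3LYP-D3(BJ)/def2-SVP in the gas phase stands at 9.9 kcal/mol above the complex of the two partners; C6-C4 is 2.22 Å long (bond order 0.29), B7-O9 is 1.56 Å long (0.69), C2-B7 is 1.75 Å long (0.66). The blind forecast that the transition state would be central does not hold: judged by how far the bond changes have come, the transition state is early.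

Do the bonds change together or one after the other? Along the path C2-B7 lags behind B7-O9. You can see it in the midpoints: B7-O9 reaches half of its change at 49% of the stretch of the path in which the bonds change, and C2-B7 reaches half of its change at 71% of that stretch. On the other pair of bonds, the blind forecast that B7-O9 would change before C6-C4 along the path has the numbers leaning its way: they put B7-O9 ahead, though not by enough on every measure for a firm call. Turning to the shape of the whole path, the forecast that the path would run in one stage holds: the path runs in one stage.

How high is the climb? The calculation gives a barrier of 13.1 kcal/mol in electronic energy above the complex of the two partners at ωB97M-V/def2-TZVP//B3LYP-D3(BJ)/def2-SVP in the gas phase. Beside it stands a barrier of 9.9 kcal/mol in electronic energy above the complex of the two partners at B3LYP-D3(BJ)/def2-SVP in the gas phase. The blind forecast of 21.0 kcal/mol for the barrier in electronic energy above the complex of the two partners at B3LYP-D3(BJ)/def2-SVP in the gas phase lies 11.1 kcal/mol over the calculated value.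

Now look at C6-C4, B7-O9 and C2-B7 once more, at the last point you will meet: 99% into the stretch of the path in which the bonds change, the electronic energy at B3LYP-D3(BJ)/def2-SVP in the gas phase stands at 21.3 kcal/mol below the complex of the two partners; C6-C4 is 1.55 Å long (bond order 0.94), B7-O9 is 1.38 Å long (1.06), C2-B7 is 2.38 Å long (0.10). At 99% of that stretch the path is not yet at its end: the energy there lies 17.5 kcal/mol above the minimum at the product end of the path. The step comes with a -38.8 kcal/mol reaction energy in electronic energy between the minima at the two ends of the path at B3LYP-D3(BJ)/def2-SVP in the gas phase.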